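Which bonds change in the step `CC(C)[c:6]1[n:1][n:3][n:8](C)[n:9]1>>CC(C)[C:6]#[N+:9][N-:8]C.[N:1]#[N:3]`, and how high is its barrier? The step drawn here, read from left to right, is a loss of dinitrogen from a 2-substituted tetrazole to a nitrile imine. The bonds to be broken are C6-N1 and N8-N3, and no bond has to be made between atoms that start apart. The reactant is a five-membered ring of one carbon and four nitrogens, linked in the order C6, N1, N3, N8, N9. C6 carries an isopropyl group and N8 a methyl group. N1 and N3 leave the ring as dinitrogen, and N3-N1 rises to a triple bond. The other product is an open chain in the order C6, N9, N8, in which C6-N9 rises to a triple bond. N9 bears a formal positive charge and N8 a formal negative charge, and this product as a whole is neutral. A barrier is counted from the reactant at its lowest located minimum; every structure stays as optimised in the gas phase; a solvent model changes the energy alone; the barriers told here are electronic energies, all at B3LYP-D3(BJ)/def2-SVP. This step has a barrier of 44.2 kcal/mol in the gas phase and one of 47.1 kcal/mol in a conductor-like polarizable continuum model of acetonitrile; the shift with the change of medium is +2.9 kcal/mol. In the class as counted, 274 steps, the barrier shifts by a median of +3.0 kcal/mol, in eight of ten steps by +1.0 kcal/mol to +3.6 kcal/mol; this step is one of the counted; it lies within that span. Where a further step of this class comes in, add 3.0 kcal/mol to its barrier in the gas phase to estimate the one in the conductor-like model of acetonitrile, plus or minus 2.0 kcal/mol, the farthest that the span runs from its median; such a margin leaves the continuum model's own error aside; more than half of the median shift is margin here (2.0 kcal/mol of 3.0 kcal/mol): the direction carries to a further step, the size much less so. With this step's own numbers the rule reads 44.2 kcal/mol plus 3.0 kcal/mol, or 47.2 kcal/mol; computed in the conductor-like model of acetonitrile, the barrier is 47.1 kcal/mol; the two lie 0.1 kcal/mol apart, inside the margin; without the 3.0 kcal/mol of the rule the gap is 2.9 kcal/mol.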